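A: Start from the drawings. The hydrogen member is `O=[C:6]1C[CH:8]=[CH:2][NH:3]1`, a five-membered ring in which N3 is bonded to the carbonyl carbon C6 and to C2. C2 is double-bonded to C8, and a methylene group links C8 back to C6.
B: And the product?
A: `[H]/[N:3]=[CH:2]/[C@H:8]1C[C:6]1=O`. C6-N3 breaks and C6-C8 forms. A three-membered ring holding the carbonyl group is left, with an imine arm on C8. The four reacting atoms make up a ring of four at the transition state.
B: What is changed in the other member?
A: In `C[C:8]1=[CH:2][NH:3][C:6](=O)C1` a methyl group stands on C8 where the hydrogen stood. It sits on an atom that takes up a new bond, and C8 ends up bearing four carbon neighbours in `[H]/[N:3]=[CH:2]/[C@@:8]1(C)C[C:6]1=O`.
B: What would one expect from that?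
A: The forecaster reasoned that C8 attacks C6 while positive charge builds up across N3, C2 and C8. It thought that a methyl group should stabilize that charge and should make C8 the readier attacker. The forecaster held that building a quaternary centre would cost something, but it expected that cost to be outweighed. It therefore expected the methyl member to have the lower barrier, by a small margin.
B: Then the energies. On what footing?
A: For all of them, barriers are counted from the minimum at the reactant end of the path; unless something else is named they are given in electronic energy, in the gas phase, at ωB97M-V/def2-TZVP//B3LYP-D3(BJ)/def2-SVP. On which member stands where, the blind forecast that the methyl member would have the lower barrier does not hold: the barrier in electronic energy above the minimum at the reactant end of the path at ωB97M-V/def2-TZVP//B3LYP-D3(BJ)/def2-SVP in the gas phase for the hydrogen member, 69.9 kcal/mol, is lower than that for the methyl member, 72.0 kcal/mol.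
B: And the size of the gap?
A: The calculation gives this much: the barrier in electronic energy above the minimum at the reactant end of the path at ωB97M-V/def2-TZVP//B3LYP-D3(BJ)/def2-SVP in the gas phase of the methyl member lies 2.1 kcal/mol above that of the hydrogen member. As for the margin, the blind forecast of 2.0 kcal/mol for the gap by which the methyl member would lie below the other, both barriers taken in electronic energy above the minimum at the reactant end of the path at ωB97M-V/def2-TZVP//B3LYP-D3(BJ)/def2-SVP in the gas phase, came out 4.1 kcal/mol too large.
B: Now the transition states. The methyl group is on C8. How far has the new bond to C8 come?
A: A word on terms: by bond order is meant the Wiberg bond order in the IAO basis, at B3LYP-D3(BJ)/def2-SVP. According to the calculation, the share of its change in bond order that C6-C8 has made at the transition state of the hydrogen member, 42%, and the share of its change in bond order that C8-C6 has made at the transition state of the methyl member, 44%, are about the same.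
B: And the bond that N3 gives up?
A: There the share of its change in bond order that C6-N3 has made at the transition state of the hydrogen member, 87%, and the share of its change in bond order that N3-C6 has made at the transition state of the methyl member, 84%, are about the same.
B: Which of the two bonds is further along within each member?
A: In the calculation, at the transition state of the hydrogen member, C6-C8 is less advanced than C6-N3, and at the transition state of the methyl member, N3-C6 is further along than C8-C6.
B: How evenly do they change?
A: The calculation finds that the synchronicity at the transition state of the hydrogen member, 0.65, and that at the transition state of the methyl member, 0.68, are about the same. Also, the transition state is late in both members.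
B: Where does the step end?
A: By the calculation, the reaction energy in electronic energy between the minima at the two ends of the path at ωB97M-V/def2-TZVP//B3LYP-D3(BJ)/def2-SVP in the gas phase for the hydrogen member, 49.3 kcal/mol, and that for the methyl member, 50.0 kcal/mol, are about the same.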